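`N#C[C:2]#[N+:8][O-:6].CC(=O)/[CH:7]=[CH:4]/Cl`

Two new bonds have to form, and two pairs are possible: C2-C7 with O6-C4, or C2-C4 with O6-C7. No bond breaks outright. C7-C4 drops to a single bond on either route, and C2-N8 drops to a double bond.

I start from the partners. One is `N#C[C:2]#[N+:8][O-:6]`. Its chain runs C2, N8, O6, and the cyano group stands on C2. The other is `CC(=O)/[CH:7]=[CH:4]/Cl`. The acetyl group stands on C7, the chlorine on C4. Whichever pair forms, the product has a ring of five atoms.

Now the fork. The acetyl-bearing carbon at carbon path is `N#C[C:2]#[N+:8][O-:6].CC(=O)/[CH:7]=[CH:4]/Cl>>CC(=O)[C@H:7]1[C:2](C#N)=[N:8][O:6][C@@H:4]1Cl`. C7 binds C2 and C4 binds O6. I read the ring of the product `CC(=O)[C@H:7]1[C:2](C#N)=[N:8][O:6][C@@H:4]1Cl` as C7, C2, N8, O6, C4. The chlorine carbon is bonded to O6, and the acetyl carbon is bonded to C2.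

The acetyl-bearing carbon at oxygen path is `N#C[C:2]#[N+:8][O-:6].CC(=O)/[CH:7]=[CH:4]/Cl>>CC(=O)[C@H:7]1[O:6][N:8]=[C:2](C#N)[C@@H:4]1Cl`. Here C4 binds C2 and C7 binds O6. The ring of the product `CC(=O)[C@H:7]1[O:6][N:8]=[C:2](C#N)[C@@H:4]1Cl` runs C7, O6, N8, C2, C4. The acetyl carbon is now bonded to O6, and the chlorine carbon is bonded to C2. The cyano group stays on C2 in both products.

That gives me three open questions. How long are the new bonds at each saddle point? How high is each barrier? Does either path stand clear of the other? The drawings answer none of these, and I leave them open.

I need my terms for the electronic picture in place: by bond order is meant the Wiberg bond order in the IAO basis, by charge the IAO charge, at B3LYP-D3(BJ)/def2-SVP.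

I take the carbon path now. At its saddle point the acetyl carbonyl is s-cis to the reacting double bond, and the reacting atoms form a ring of five atoms. The optimised structure has C2-C7 at 2.20 Å and O6-C4 at 2.32 Å at the transition state of the acetyl-bearing carbon at carbon path.

Now the oxygen path. At its saddle point the acetyl carbonyl is s-cis to the reacting double bond as well, and there is again a ring of five reacting atoms. Here the calculation locates C2-C4 at 2.14 Å and O6-C7 at 2.35 Å at the transition state of the acetyl-bearing carbon at oxygen path.

Where do these two structures stand along the reaction coordinate? The transition state is early in both paths.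

Next come the heights. Unless something else is named, an energy here is an electronic energy at ωB97M-V/def2-TZVP on geometries from B3LYP-D3(BJ)/def2-SVP in the gas phase, and a barrier is counted from the separated molecules. The barrier in electronic energy above the separated molecules at ωB97M-V/def2-TZVP//B3LYP-D3(BJ)/def2-SVP in the gas phase on the acetyl-bearing carbon at carbon path, 13.1 kcal/mol, and that on the acetyl-bearing carbon at oxygen path, 13.2 kcal/mol, are about the same. Put as a single gap, the barrier in electronic energy above the separated molecules at ωB97M-V/def2-TZVP//B3LYP-D3(BJ)/def2-SVP in the gas phase of the acetyl-bearing carbon at oxygen path and that of the acetyl-bearing carbon at carbon path lie 0.1 kcal/mol apart, which counts as about the same.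

I have to settle the fork now. The acetyl-bearing carbon at carbon path and the acetyl-bearing carbon at oxygen path lie too close to name a winner.

What separates the two saddle points? I begin with the oxygen, which takes a new partner on each path. The charge on O6 at the transition state of the acetyl-bearing carbon at carbon path, -0.24 e, and that at the transition state of the acetyl-bearing carbon at oxygen path, -0.25 e, are about the same.

I move on to the three carbons. The carbon path has C2 with a charge of -0.01 e at the transition state of the acetyl-bearing carbon at carbon path, C7 with a charge of -0.22 e and C4 with a charge of -0.09 e. The oxygen path has C2 with a charge of 0.01 e at the transition state of the acetyl-bearing carbon at oxygen path, C4 with a charge of -0.12 e and C7 with a charge of -0.17 e.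

What about the two products? The reaction energy in electronic energy between the separate, relaxed molecules of the two sides at ωB97M-V/def2-TZVP//B3LYP-D3(BJ)/def2-SVP in the gas phase on the acetyl-bearing carbon at carbon path, -50.2 kcal/mol, is lower than that on the acetyl-bearing carbon at oxygen path, -48.0 kcal/mol.

One last question remains: what do the barriers come to at the level of the geometries? The barrier in electronic energy above the separated molecules at B3LYP-D3(BJ)/def2-SVP in the gas phase on the acetyl-bearing carbon at carbon path, 9.8 kcal/mol, and that on the acetyl-bearing carbon at oxygen path, 9.8 kcal/mol, are about the same.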